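The structure under discussion is `s1c(nc2c[cH:1][c:4](cc21)[NH:3][C:2](=[O:6])[C:7](C)(C)CC)NC(C1CCCCC1)=O`. From the cyclohexane ring the drawing passes through a carboxamide to the thiazole carbon of a benzothiazole; the benzene half of that fused system carries C4, and C4 leads to N3, which holds H3 and C2. C2 bears O6 and the quaternary carbon C7, with its methyl groups and ethyl group, and the moving part is the bond C2-N3. The step is a turn around the bond from carbon to nitrogen of an N-aryl amide. A blind forecast came first and the calculation second. The neural network potential OrbMol v2 supplied both geometries and energies.

The forecaster had the structures, the kind of step and a remark on the starting form, and no number. It took the start for the usual arrangement of a secondary amide, with the aryl ring able to stay in the amide plane and keep its conjugation, and with the hydrogen on C1 or its neighbour touching O6 favourably. At the end, it reasoned, the ring was pushed against the tertiary alkyl group on C7 and had to turn well out of the amide plane, losing both of those gains and taking on a less favourable dipole arrangement. It judged that the branched group added substantially to what a simple anilide paid for this change. It traced the barrier to breaking the donation of the nitrogen lone pair into the carbonyl, a donation the aryl group already contested, which placed the barrier below that of an alkyl amide. Crowding around C7, relieved on turning, brought it down a little further, though the uphill end kept the saddle fairly high. At the saddle it pictured N3 as pyramidal and C2-N3 as essentially a single bond.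

The calculation then walked the path from minimum to minimum. At the start C4 stands on the side of O6, and at the end H3 does. Counting starts at the starting minimum, with gas-phase electronic energy, where nothing else is named. The path requires a climb of 15.5 kcal/mol in electronic energy to the saddle point. The path started from one initial conformer. On the barrier in electronic energy the forecaster offered 16.0 kcal/mol, which is 0.5 kcal/mol too high. The second minimum sits 6.0 kcal/mol above the first in electronic energy. For the end minus the start in electronic energy the guess, 6.0 kcal/mol, equals what was computed. The profile also contains a barrier of 9.5 kcal/mol in electronic energy for the way back. Thermal corrections give 15.0 kcal/mol as the free energy of activation at 298 K and one atmosphere (low modes after Grimme); the free energy of the step at 298 K comes to 6.3 kcal/mol.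

The geometry is read at the same points. C2-N3 passes from 1.36 Å through 1.45 Å at the saddle to 1.37 Å. The guess of 1.43 Å for the axis at the saddle point was 0.02 Å too short. At the start the angle sum at N3 is 360°, at the saddle point about 340°, at the end 357°. C2-O6 is 1.22 Å at the start, 1.20 Å at the saddle and 1.22 Å at the end. At the saddle point the dihedral angle O6-C2-N3-H3 comes to 70°; it is about 180° at the start and about 0° at the end. At the saddle point the dihedral angle O6-C2-N3-C4 comes to -60°; it is about 0° at the start and about -160° at the end. At the saddle point both groups on N3 lean toward O6, one on each face of the carbonyl plane. Other groups join in: a turn about C7-C2 comes with the motion, and the group joined through N3-C4 turns as well. At the transition state the departure from flat about N3-C4 comes to about 25°; it is about 5° at the start and about 70° at the end. C2-C7 passes from 1.54 Å through 1.52 Å at the saddle point to 1.54 Å. OrbMol v2 imitates ωB97M-V with def2-TZVPD. The path described here starts from the form the forecaster was given. Only one of the two ways over the top was calculated.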